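Question: how high is the barrier of the step below, and what does that number depend on?

As drawn, `F[C:1]F.c1cc([C:2]2=[CH:4]CCC2)co1>>F[C:1]1(F)[C@H:4]2CCC[C@@:2]12c1ccoc1` puts two fluorine atoms on C1, a furan ring on C2 and one hydrogen on C4. C2 and C4 are joined by the double bond of the second reactant. Three methylene groups complete a five-membered ring around that double bond. Two bonds form, C1-C4 and C1-C2, and C4-C2 drops to a single bond. In the product, C1 still carries both fluorine atoms, C2 still carries the furan ring, and C4 still carries its hydrogen. As drawn, from left to right, this step is an addition of a singlet carbene to an alkene (cyclopropanation).

One saddle point connects these structures, yet its barrier can be quoted as several numbers. Which kind of energy is meant: the bare electronic energy or a free energy? And does the count start at the separated molecules or at the complex that they form?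

A convention comes first: unless the sentence names something else, read every energy as electronic energy at ωB97M-V/def2-TZVP on geometries from B3LYP-D3(BJ)/def2-SVP in the gas phase and every barrier as measured from the separated molecules. On that convention, the calculation finds a barrier of 3.8 kcal/mol at ωB97M-V/def2-TZVP//B3LYP-D3(BJ)/def2-SVP in the gas phase, in electronic energy, above the separated molecules.

Zero-point energy is the next kind to consider, and with it the step has a barrier of 5.0 kcal/mol at ωB97M-V/def2-TZVP//B3LYP-D3(BJ)/def2-SVP in the gas phase, in electronic energy with zero-point energy, above the separated molecules. Enthalpy comes after that, and here the step shows a barrier of 4.5 kcal/mol at ωB97M-V/def2-TZVP//B3LYP-D3(BJ)/def2-SVP in the gas phase, in enthalpy, above the separated molecules.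

The free energy of activation is the difference in Gibbs free energy between the transition state and the chosen starting point, at a stated temperature and standard state. With all modes harmonic, the computed value is a barrier of 16.9 kcal/mol at ωB97M-V/def2-TZVP//B3LYP-D3(BJ)/def2-SVP in the gas phase, in free energy (harmonic, 1 atm), above the separated molecules. The treatment of low modes comes next, and it brings a barrier of 17.3 kcal/mol at ωB97M-V/def2-TZVP//B3LYP-D3(BJ)/def2-SVP in the gas phase, in free energy (low modes after Grimme, 1 atm), above the separated molecules. A change of standard state with the harmonic modes kept brings a barrier of 15.0 kcal/mol at ωB97M-V/def2-TZVP//B3LYP-D3(BJ)/def2-SVP in the gas phase, in free energy (harmonic, 1 M), above the separated molecules. With the Grimme treatment and that standard state in place, the step has a barrier of 15.4 kcal/mol at ωB97M-V/def2-TZVP//B3LYP-D3(BJ)/def2-SVP in the gas phase, in free energy (low modes after Grimme, 1 M), above the separated molecules.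

From where is the barrier counted? The two partners also meet in a complex, and this minimum at the reactant end of the path is a starting point of its own. Counted from there, the step has a barrier of 6.1 kcal/mol at ωB97M-V/def2-TZVP//B3LYP-D3(BJ)/def2-SVP in the gas phase, in electronic energy, above the complex of the two partners. From the same complex, the free energy with the Grimme treatment gives a barrier of 7.7 kcal/mol at ωB97M-V/def2-TZVP//B3LYP-D3(BJ)/def2-SVP in the gas phase, in free energy (low modes after Grimme, 1 M), above the complex of the two partners. Counted from the complex of the two partners the barrier in electronic energy at B3LYP-D3(BJ)/def2-SVP in the gas phase is 5.6 kcal/mol higher than counted from the separated molecules. The depth of the complex is no sharp number here: in a double-zeta basis close partners borrow each other's basis functions, and that lowers both the complex and the transition state by a few kcal/mol against the separated molecules.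

Where does the step lead? It leads to `FC1(F)[C@H]2CCC[C@]21c1ccoc1`. The path has a -44.7 kcal/mol reaction energy at ωB97M-V/def2-TZVP//B3LYP-D3(BJ)/def2-SVP in the gas phase, in electronic energy, between the minima at the two ends of the path. The calculation also gives a -46.1 kcal/mol reaction energy at B3LYP-D3(BJ)/def2-SVP in the gas phase, in electronic energy, between the minima at the two ends of the path.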